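Seeing a five-membered ring with one oxygen next to an unsaturated aldehyde, the forecaster thought of a cycloaddition in one go. The drawn structures are `Cl[c:3]1[cH:2][cH:6][cH:7]o1` and `[CH2:8]=[CH:9]C=O`, and the product is the oxygen-bridged bicycle `O=C[C@@H:9]1[CH2:8][C@@H:7]2[CH:6]=[CH:2][C@@:3]1(Cl)O2`. Two new bonds are needed: C3-C9 forms and C7-C8 forms. C3 carries the chlorine, C9 carries the aldehyde group, and C7 and C8 carry only hydrogen.

The forecaster reasoned that the two bare carbons would come closest. It reasoned that the aldehyde polarises the alkene, so that C8 should be the carbon to bond soonest. The forecaster argued that C3 and C9 both bear a substituent, and that positive character growing on C3 would be steadied by the lone pairs of the ring oxygen and weakly by chlorine. The bond between C3 and C9 was therefore expected to be the longer of the two at the saddle point.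

For the barrier, the forecaster judged the ring a reluctant four-carbon partner, and it thought that the chlorine would add nothing much to its willingness to give electrons. The forecaster assumed that a good accepting aldehyde and the dispersion correction would pull the estimate down. With long forming bonds and a ring only slightly puckered, the saddle point was expected to lie early.

Now to the computed saddle point, where the reacting atoms make a ring of six atoms in the endo arrangement, with the aldehyde's carbonyl group s-cis to the C8-C9 double bond. To fix names, partner A is `Cl[c:3]1[cH:2][cH:6][cH:7]o1`, which bears C2, C3, C6 and C7, and partner B is `[CH2:8]=[CH:9]C=O`, which bears C8 and C9. The optimised structure has C3-C9 measuring 2.60 Å at the transition state. The forecast of 2.50 Å for C3-C9 was 0.10 Å too short, which counts as a hit. The other new bond appears with C7-C8 measuring 1.87 Å. On that contact, the forecast of 2.15 Å for C7-C8 was 0.28 Å too long.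

How far have the bonds come? A word on definitions: by bond order is meant the Wiberg bond order in the IAO basis, by charge the IAO charge, at B3LYP-D3(BJ)/def2-SVP. In those terms C7-C8 stands at 59% of its change in bond order at the transition state, while C3-C9 stands at 20% of its change in bond order. Across the pair, on average the two forming bonds stand at 40% of their change in bond order. As to where the saddle point sits on the path, the blind forecast that the transition state would be early holds: this is an early transition state.

What does the climb cost? The convention comes before any energy: unless something else is named, an energy here is an electronic energy at PBE0-D3(BJ)/def2-TZVP on geometries from B3LYP-D3(BJ)/def2-SVP in the gas phase, and a barrier is counted from the separated molecules. The cost can be split by partner: the 17.0 kcal/mol of electronic energy to distort partner A, the 13.9 kcal/mol of electronic energy to distort partner B and the electronic interaction energy of -19.5 kcal/mol between them add up to the barrier of 11.4 kcal/mol in electronic energy above the separated molecules at B3LYP-D3(BJ)/def2-SVP in the gas phase. The choice of functional matters, with a 16.4 kcal/mol barrier in electronic energy above the separated molecules at ωB97X-D/6-311+G(d,p)//B3LYP-D3(BJ)/def2-SVP in the gas phase as one of the alternatives tried on the same structures. The reference treatment yields an 11.4 kcal/mol barrier in electronic energy above the separated molecules at PBE0-D3(BJ)/def2-TZVP//B3LYP-D3(BJ)/def2-SVP in the gas phase. The blind forecast of 15.0 kcal/mol for the barrier in electronic energy above the separated molecules at PBE0-D3(BJ)/def2-TZVP//B3LYP-D3(BJ)/def2-SVP in the gas phase was 3.6 kcal/mol too high.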